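A: Read the groups off `CC[C:8](=[O:5])/[C:3](c1ccco1)=[C:4](/C)[O:1][SiH3:2]>>CC/[C:8]([O:5][SiH3:2])=[C:3](\c1ccco1)[C:4](C)=[O:1]`. C8 carries an ethyl group and the carbonyl oxygen O5, C3 carries a furan ring, and C4 carries a methyl group and O1, which holds the silyl group through Si2.

B: What links the two oxygens?

A: The chain O1, C4, C3, C8, O5: five atoms, with C3 in the middle. In the reactant C3-C4 is the double bond, and C8 is a carbonyl carbon joined to C3 by a single bond.

B: Which side of that double bond does O1 stand on?

A: As drawn, O1 and C8 are cis across C3-C4, and the methyl group is trans to C8.

B: And the product?

A: There Si2 is bonded to O5. C8 carries the ethyl group, the silylated O5 and a double bond to C3, while C4 is a ketone carbon with its methyl group and O1.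

B: What has to happen at the silicon?

A: O5-Si2 forms and O1-Si2 breaks. Silicon passes from one oxygen to the other along the chain.

B: And at the chain itself?

A: C8-C3 rises to a double bond and C3-C4 drops to a single bond. O5-C8 drops to a single bond and C4-O1 rises to a double bond.

B: Does the furan ring join in?

A: No bond of the ring changes as drawn, and it stands on C3 on both sides.

B: Is the product simply the reactant again?

A: No, the two are isomers. The carbonyl of the reactant stands next to the ethyl group, and the carbonyl of the product stands next to the methyl group.

B: What does the shift of Si2 cost?

A: Energies are electronic, at B3LYP-D3(BJ)/def2-SVP; the barrier is counted from the minimum at the reactant end of the path; each number in a solvent rests on single points at the gas-phase geometries and is set against the gas phase; 0.5 kcal/mol or less counts as about the same.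

B: The calculation gives the shift of Si2 from O1 to O5 a barrier of 3.3 kcal/mol in the gas phase.

A: For acetonitrile, the conductor-like model lowers the barrier by 1.1 kcal/mol; SMD lowers it by 1.2 kcal/mol.

B: For toluene, the conductor-like model lowers the barrier by 0.6 kcal/mol; SMD lowers it by 0.5 kcal/mol: the second counts as about the same as in the gas phase.

A: Between the two solvents in the conductor-like model the barrier differs by 0.5 kcal/mol, which counts as about the same.

B: Charges are IAO charges.

A: The labelled atoms are silicon Si2, the oxygens O1 and O5, and the carbons C4, C3 and C8 of the chain between them; O5-Si2 forms, O1-Si2 breaks, C8-C3 and C4-O1 rise to double bonds, and O5-C8 and C3-C4 drop to single bonds.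

B: Signs aside, the labelled atoms bear about as much charge at the transition state as at the reactant end of the path.

A: In every 100 steps computed alike whose labelled atoms bear about as much charge, signs aside, at the transition state, acetonitrile in the conductor-like model lowers the barrier in 46, raises it in 18 and leaves it about the same in 36: this step belongs to the 46 with the lower barrier; in SMD acetonitrile lowers this step's barrier.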